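Which bonds have to be made and broken in `C=C[C:4](C(=O)OC)=[N+:1]=[N-:5].N#C[C:3]#[C:8]C#N>>C=C[C@:4]1(C(=O)OC)[N:1]=[N:5][C:8](C#N)=[C:3]1C#N`, and what barrier does this step have?

As drawn, from left to right, this step is a 1,3-dipolar cycloaddition of a diazo compound to an alkyne.

Two bonds have to be made, C4-C3 and N5-C8, and none is broken outright; the other changes are changes of bond order. The diazo compound holds a chain of three atoms, C4, N1 and N5, drawn with C4-N1 and N1-N5 as double bonds, with a positive charge on N1 and a negative charge on N5. C4 carries two groups, a vinyl group and a methyl ester group, and bears no hydrogen. The alkyne has two carbons, C3 and C8, joined by a triple bond, and each carries one cyano group, so the molecule is symmetric as drawn. The two ends of the diazo chain meet the two alkyne carbons: C4-C3 forms between the carbon with the vinyl and ester groups and one alkyne carbon, and N5-C8 forms between the terminal nitrogen and the other. C4-N1 drops to a single bond. C3-C8 goes from a triple bond to a double bond. N1-N5 is drawn double on both sides of the arrow. The vinyl group, the ester group and both cyano groups carry no labels, and none of their bonds changes. At the saddle point the reacting atoms form a ring of five atoms, and the ester carbonyl group is s-trans to the reacting C4-N1 double bond. The neutral product has a new five-membered ring, in which C4 is a stereocentre bearing the vinyl and ester groups, and C3 and C8 each keep their cyano group.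

Geometries from B3LYP-D3(BJ)/def2-SVP; on them electronic energies in the gas phase, barriers from the separated molecules. 20.9 kcal/mol at B3LYP/def2-SVP, 12.1 kcal/mol at B3LYP-D3(BJ)/def2-SVP: this step's barrier moves by -8.8 kcal/mol between the two. Over 226 steps of the class, computed alike, that change has a median of -7.9 kcal/mol; its middle eight tenths run from -9.7 kcal/mol to -6.2 kcal/mol: this step lies inside that span. A next step of this class computed alike: its barrier at B3LYP/def2-SVP plus the class's median, give or take 1.8 kcal/mol, is what to expect at B3LYP-D3(BJ)/def2-SVP: it held in eight of ten or more of these steps. On this step itself 20.9 kcal/mol with the median added gives 13.0 kcal/mol, 0.9 kcal/mol from the 12.1 kcal/mol at B3LYP-D3(BJ)/def2-SVP: within that allowance.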